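Let us start with what is drawn. The diene `[CH2:7]=[CH:8]/[CH:6]=[CH:3]\C#N` carries a cyano group on C3, and its other end, C7, is a plain methylene. The partner `O=C/[CH:1]=[CH:5]/Cl` has the aldehyde group on C1 and the chlorine on C5. C7-C1 forms and C3-C5 forms, so a ring closes. In the product `N#C[C@@H]1C=CC[C@@H](C=O)[C@@H]1Cl` the cyano-bearing carbon and the chlorine-bearing carbon are neighbours, with the aldehyde-bearing carbon next along. At the saddle point the reacting atoms make a ring of six; the approach is endo, with the aldehyde's carbonyl group s-cis to the C1-C5 double bond.

How high should the climb be? The forecaster reasoned that both partners are electron-poor, and that the cyano group would weaken the diene as a donor. It reasoned that the aldehyde should help the alkene, while the chlorine was expected to help only weakly. Such a pairing should put the barrier toward the upper end for additions of this kind. For the energy released, the forecaster argued that trading two pi bonds for two sigma bonds should pay well. It thought that the cyano and aldehyde groups would give up conjugation, and that the neighbouring chlorine and cyano groups would repel each other, so the release was expected to be trimmed.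

Now we need a convention: the level is ωB97M-V/def2-TZVP//B3LYP-D3(BJ)/def2-SVP in the gas phase and the energies are given in electronic energy, unless something else is named; a barrier is counted from the separated molecules. For our saddle point the calculation gives a 23.5 kcal/mol barrier in electronic energy above the separated molecules at ωB97M-V/def2-TZVP//B3LYP-D3(BJ)/def2-SVP in the gas phase. On the height of that climb, the blind forecast of 23.5 kcal/mol for the barrier in electronic energy above the separated molecules at ωB97M-V/def2-TZVP//B3LYP-D3(BJ)/def2-SVP in the gas phase came out exactly right, which counts as a hit. The blind forecast of -31.0 kcal/mol for the reaction energy in electronic energy between the separate, relaxed molecules of the two sides at ωB97M-V/def2-TZVP//B3LYP-D3(BJ)/def2-SVP in the gas phase came out 10.6 kcal/mol too high.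

Next we ask where the count begins. The two partners can form a complex, and from that zero we find a 24.1 kcal/mol barrier in electronic energy above the complex of the two partners at ωB97M-V/def2-TZVP//B3LYP-D3(BJ)/def2-SVP in the gas phase.

Then we keep the geometries and change the level: the barrier in electronic energy above the separated molecules in the gas phase, always with the saddle point and the minima on both sides as optimised at B3LYP-D3(BJ)/def2-SVP, comes to 16.8 kcal/mol at B3LYP-D3(BJ)/def2-SVP, 29.3 kcal/mol at B3LYP/6-31G(d), 21.6 kcal/mol at B3LYP-D3(BJ)/def2-TZVP, 19.0 kcal/mol at M06-2X/6-31G(d) and 23.5 kcal/mol at ωB97M-V/def2-TZVP.

What surrounds the molecules is our closing question. In the computed energies, going from the gas phase to a conductor-like polarizable continuum model of acetonitrile at B3LYP-D3(BJ)/def2-SVP, in electronic energy, raises the barrier, counted from the separated molecules, by 1.1 kcal/mol. Beside it we write a second entry on the board: going from the gas phase to the SMD (solvation model based on density) continuum model of acetonitrile at B3LYP-D3(BJ)/def2-SVP, in electronic energy, moves the barrier, counted from the separated molecules, by 0.7 kcal/mol, which counts as about the same.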